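Groups on the reacting atoms, read straight off the drawing: `C[C:9](=O)[O:1]/[C:5](C)=[CH:3]\[C:4](c1cccnc1)=[O:6]>>C[C:9](=O)[O:6]/[C:4](c1cccnc1)=[CH:3]\[C:5](C)=[O:1]`. O1 carries an acetyl group, bonded through its carbonyl carbon C9, which bears a methyl group and a doubly bonded oxygen of its own. On its other side O1 sits on C5, an alkene carbon that also holds a methyl group. The partner alkene carbon is C3, with one hydrogen, and C3 is joined to C4. C4 is a ketone carbon: it holds the carbonyl oxygen O6 and a pyridine ring, bonded through the ring carbon two bonds away from the ring nitrogen. The reactant is a single molecule holding an ester carbonyl at C9 and a ketone carbonyl at C4, with the C3-C5 double bond in the chain between O1 and C4. In the step the acetyl group passes from one oxygen to the other: O6-C9 forms and O1-C9 breaks. At the O1 end, C5-O1 rises to a double bond and C3-C5 drops to a single bond; C5 is now a ketone carbon. At the O6 end, C4-C3 rises to a double bond and O6-C4 drops to a single bond; C4 is now an alkene carbon bearing the acetylated oxygen O6 next to the pyridine ring. As drawn, this reaction is a 1,5-shift of an acyl group between the two oxygens of an enol ester of a 1,3-dicarbonyl compound; a card (a summary in numbers, counted over reactions of one class) of that class is counted over 35 such reactions that we have computed ourselves; all of them start from an enol formate, acetate or other ester formed at the acetyl group of a 1,3-diketone, or an enol acetate formed at the formyl group of a 3-oxoaldehyde; they have 14 to 23 non-hydrogen atoms in all. Electronic energies throughout, at ωB97M-V/def2-TZVP//B3LYP-D3(BJ)/def2-SVP in the gas phase; barriers are measured from the minimum at the reactant end of the path. The barriers on the card centre on a median of 14.5 kcal/mol and, for eight of ten, stay between 12.4 kcal/mol and 16.6 kcal/mol. With each member left out in turn, the median of the others misses its barrier by 1.1 kcal/mol on the mean and comes within two kcal/mol for 77% of them. Without this reaction in the count the card's median, its estimate, is 14.5 kcal/mol. Computed for this reaction itself, the barrier is 13.8 kcal/mol. The range of eight in ten of the card's barriers has this one inside it. The estimate missed by 0.7 kcal/mol, too high; that is smaller than the card's mean error of 1.1 kcal/mol. At the saddle point, in eight of ten of the card's reactions O6-C9 measures between 1.67 Å and 1.78 Å; the card's estimate is 1.75 Å, the calculated length 1.74 Å; in eight of ten of the card's reactions O1-C9 measures between 1.68 Å and 1.80 Å; the card's estimate is 1.76 Å, the calculated length 1.75 Å.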